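`C=C/[CH:7]=[N+:5](\C)[CH2-:6].C/[CH:2]=[CH:9]\C(F)(F)F`

What does it do to this cycloaddition when the group on C9 of the alkene is a trifluoromethyl group in one member and a cyanomethyl group in the other?

Start with what the drawings show. The dipole `C=C/[CH:7]=[N+:5](\C)[CH2-:6]` has a vinyl group on C7 and a methyl group on N5, and C6 is a methylene end. The alkene `C/[CH:2]=[CH:9]\C(F)(F)F` has a methyl group on C2 and the trifluoromethyl group on C9. Its counterpart in the other member, `C/[CH:2]=[CH:9]\CC#N`, has the methyl group on C2 and the cyanomethyl group on C9. Drawn in full, the trifluoromethyl member is `C=C/[CH:7]=[N+:5](\C)[CH2-:6].C/[CH:2]=[CH:9]\C(F)(F)F>>C=C[C@@H:7]1[N:5](C)[CH2:6][C@@H:9](C(F)(F)F)[C@H:2]1C`. Two bonds form, C7-C2 and C6-C9. The product has a five-membered ring. The one change sits on C9, an atom that gains a bond. In the trifluoromethyl member the fluorines stand on the carbon attached to C9. In the cyanomethyl member a methylene stands between C9 and the cyano group.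

The forecaster thought the dipole would be the electron-rich partner. It reasoned that the barrier would hang mainly on how strongly the alkene would accept electron density. It reasoned that the three fluorines would pull strongly on the double bond and lower its empty orbital. It reasoned that the cyano group would act on the double bond only through one extra saturated carbon, and it judged that effect would be damped. The forecaster expected the trifluoromethyl alkene to have the lower barrier, and it also guessed the size of the gap.

The setting, unless another is named: electronic energy, ωB97M-V/def2-TZVP//B3LYP-D3(BJ)/def2-SVP, the gas phase, with a barrier measured from the separated molecules. On the two barriers, the blind forecast that the trifluoromethyl member would have the lower barrier holds: the barrier in electronic energy above the separated molecules at ωB97M-V/def2-TZVP//B3LYP-D3(BJ)/def2-SVP in the gas phase for the cyanomethyl member, -1.8 kcal/mol, is higher than that for the trifluoromethyl member, -4.9 kcal/mol. The blind forecast of 2.0 kcal/mol for the gap by which the trifluoromethyl member would lie below the other, both barriers taken in electronic energy above the separated molecules at ωB97M-V/def2-TZVP//B3LYP-D3(BJ)/def2-SVP in the gas phase, came out 1.1 kcal/mol too small, which counts as a hit. Set side by side in the calculation, the barrier in electronic energy above the separated molecules at ωB97M-V/def2-TZVP//B3LYP-D3(BJ)/def2-SVP in the gas phase of the trifluoromethyl member lies 3.1 kcal/mol below that of the cyanomethyl member.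

Now the transition states, one bond at a time. The group that differs stands on C9. The bond to ask about next is C6-C9. In the optimised structures, C6-C9 at the transition state of the trifluoromethyl member, 2.45 Å, is longer than that bond at the transition state of the cyanomethyl member, 2.39 Å. The other new bond is C7-C2, and C7-C2 at the transition state of the cyanomethyl member, 2.45 Å, is shorter than that bond at the transition state of the trifluoromethyl member, 2.49 Å. Inside the cyanomethyl member, C7-C2 at the transition state of the cyanomethyl member, 2.45 Å, is longer than C6-C9, 2.39 Å. Inside the trifluoromethyl member, C7-C2 at the transition state of the trifluoromethyl member, 2.49 Å, is longer than C6-C9, 2.45 Å.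

Turning from lengths to how far each bond has come, bond orders are Wiberg bond orders in the IAO basis, at B3LYP-D3(BJ)/def2-SVP. At the transition state of the cyanomethyl member, C6-C9 and C7-C2 are about equally far along. C6-C9 and C7-C2 are about equally far along at the transition state of the trifluoromethyl member. On progress along the path, on average the two forming bonds stand at 25% of their change in bond order at the transition state of the cyanomethyl member, while on average the two forming bonds stand at 20% of their change in bond order at the transition state of the trifluoromethyl member. The transition state is early in both members.

How evenly do the two bonds change? The synchronicity at the transition state of the cyanomethyl member, 0.91, and that at the transition state of the trifluoromethyl member, 0.96, are about the same.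

Where does the step end? In the calculation, the reaction energy in electronic energy between the separate, relaxed molecules of the two sides at ωB97M-V/def2-TZVP//B3LYP-D3(BJ)/def2-SVP in the gas phase for the cyanomethyl member, -70.8 kcal/mol, is higher than that for the trifluoromethyl member, -72.8 kcal/mol.

One further comparison comes from the energies of the geometry calculation itself: the barrier in electronic energy above the separated molecules at B3LYP-D3(BJ)/def2-SVP in the gas phase for the cyanomethyl member, -4.6 kcal/mol, is higher than that for the trifluoromethyl member, -8.1 kcal/mol.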